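In the diene `[CH2:8]=[CH:6][C:1](=[CH2:9])F` a fluorine sits on the inner carbon C1, next to the methylene end C9, while the other methylene end C8 hangs on the unsubstituted C6. In the dienophile `CC(=O)/[CH:2]=[CH:3]/Cl` the acetyl group stands on C2 and a chlorine on C3. Joining the two partners as in `F[C:1]([CH:6]=[CH2:8])=[CH2:9].CC(=O)/[CH:2]=[CH:3]/Cl>>CC(=O)[C@@H:2]1[CH2:8][CH:6]=[C:1](F)[CH2:9][C@H:3]1Cl` means that C8-C2 forms and C9-C3 forms, which closes a six-membered carbocycle with acetyl and chlorine on neighbouring ring carbons. Within it C6-C1 rises to a double bond, whereas C8-C6, C1-C9 and C2-C3 each become single. The transition state is a ring of six reacting atoms, endo, with the diene s-cis.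

The forecaster reasoned that the acetyl group should make the alkene a competent partner. It reasoned that the chlorine on a reacting carbon would add some cost where it meets the diene end next to the fluorine. The barrier was therefore expected to be that of an activated dienophile with an encumbered reacting carbon. For the reaction energy the forecaster argued that the sigma bonds gained should outweigh the pi bonds consumed, and it thought that the fluorine and the arrangement of chlorine and acetyl would change this balance hardly at all.

A convention comes before any energy: unless something else is named, an energy here is an electronic energy at ωB97M-V/def2-TZVP on geometries from B3LYP-D3(BJ)/def2-SVP in the gas phase, and a barrier is counted from the separated molecules. For the height of the saddle point, the blind forecast of 20.0 kcal/mol for the barrier in electronic energy above the separated molecules at ωB97M-V/def2-TZVP//B3LYP-D3(BJ)/def2-SVP in the gas phase was 1.3 kcal/mol too high, which counts as a hit. On the energy released by ring closure, the blind forecast of -37.0 kcal/mol for the reaction energy in electronic energy between the separate, relaxed molecules of the two sides at ωB97M-V/def2-TZVP//B3LYP-D3(BJ)/def2-SVP in the gas phase was 11.0 kcal/mol too high.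

The same saddle point carries other numbers once the kind of energy changes. As the opening correction, going from electronic energy to electronic energy with zero-point energy at B3LYP-D3(BJ)/def2-SVP in the gas phase raises the barrier, counted from the separated molecules, by 1.5 kcal/mol. For the thermal step beyond it, going from electronic energy to enthalpy at B3LYP-D3(BJ)/def2-SVP in the gas phase moves the barrier, counted from the separated molecules, by 0.8 kcal/mol, which counts as about the same. The harmonic treatment at atmospheric pressure yields a barrier of 33.0 kcal/mol in free energy (harmonic, 1 atm) above the separated molecules at ωB97M-V/def2-TZVP//B3LYP-D3(BJ)/def2-SVP in the gas phase. With the low modes handled after Grimme, the calculation gives a barrier of 33.9 kcal/mol in free energy (low modes after Grimme, 1 atm) above the separated molecules at ωB97M-V/def2-TZVP//B3LYP-D3(BJ)/def2-SVP in the gas phase. The standard state of a free energy for dissolved species is a concentration of one mole per litre for each species, in place of the pressure of one atmosphere used for a gas. Referred to that concentration, the result is a barrier of 32.0 kcal/mol in free energy (low modes after Grimme, 1 M) above the separated molecules at ωB97M-V/def2-TZVP//B3LYP-D3(BJ)/def2-SVP in the gas phase.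

The level of theory remains to be varied: keeping the structures of the saddle point and of the minima on both sides as B3LYP-D3(BJ)/def2-SVP gave them, the barrier in electronic energy above the separated molecules in the gas phase is 12.0 kcal/mol at B3LYP-D3(BJ)/def2-SVP, 11.6 kcal/mol at B3LYP-D3(BJ)/6-31G(d), 15.9 kcal/mol at B3LYP-D3(BJ)/def2-TZVP, 15.9 kcal/mol at M06-2X/6-311+G(d,p) and 18.7 kcal/mol at ωB97M-V/def2-TZVP.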